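`[H]/N=[CH:7]\[CH2:9][O:2][N:5]=C`

The reactant is a short chain with an imine group at each end. C7 bears the doubly bonded nitrogen of one imine group and a single hydrogen, and it is joined to the methylene carbon C9. C9 carries O2, and O2 is bonded to N5, whose double bond runs to a methylene end. The reaction as drawn is `[H]/N=[CH:7]\[CH2:9][O:2][N:5]=C>>[O:2]=[CH2:9].[H]/N=[CH:7]\[N:5]=C`. C7-N5 forms, while C9-C7 and O2-N5 break, and C9-O2 rises to a double bond. The atoms C9 and O2 leave as `C=O`, and C7 ends up bonded to N5 in `[H]/N=C\N=C`. At the transition state the reacting atoms form a ring of four atoms.

The forecaster reasoned that O2-N5 was the weakest link of the chain. It expected this bond to stretch well before C9-C7 lengthened much. The forecaster pictured N5 swinging toward C7 as O2-N5 loosened. It reasoned that C9-C7 would let go only once C7-N5 was substantially formed. The forecaster concluded that the cleavage of C9-C7 would complete beyond the saddle, giving a path in two stages through one transition state. The forecaster judged that the transition state would sit roughly halfway along. The forecaster thought that a four-centre arrangement would be geometrically awkward. It reasoned that breaking O2-N5 ahead of the rest would cost real energy. It expected the new carbonyl and the conjugated product to keep the barrier from climbing further.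

Energies are given in electronic energy at B3LYP-D3(BJ)/def2-SVP in the gas phase, unless something else is named, and a barrier is counted from the minimum at the reactant end of the path. By bond order is meant the Wiberg bond order in the IAO basis.

Do the bonds change together or one after the other? The blind forecast that the path would run in two stages does not hold: along the path the bonds change in one stage. For C7-N5 against O2-N5, the forecast that O2-N5 would change before C7-N5 along the path does not hold: along the path O2-N5 lags behind C7-N5. Along the path C9-C7 lags behind C7-N5. On the forming side, C7-N5 is half changed at 37% of the stretch of the path in which the bonds change. On the breaking side, O2-N5 is half changed at 57% of that stretch, and C9-C7 is half changed at 60% of that stretch.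

Where does the transition state lie? The transition state comes at 51% of that stretch. The bonds to look at there are C7-N5, C9-C7 and O2-N5: at 51% of the stretch of the path in which the bonds change the electronic energy at B3LYP-D3(BJ)/def2-SVP in the gas phase is 67.7 kcal/mol above the minimum at the reactant end of the path, with C7-N5 at 1.57 Å (bond order 0.77), C9-C7 at 1.73 Å (0.67), O2-N5 at 1.69 Å (0.66). Of the two breaking bonds, at the transition state, O2-N5 and C9-C7 are about equally far along. The two break more nearly together than in the forecast, which had O2-N5 stretching well before C9-C7. As to the position of this saddle, the blind forecast that the transition state would be central holds: the three forming and breaking bonds have made 46% of their change in bond order at the transition state, on average: by that measure (under 40% early, over 60% late) it is central; where it lies on the way, in per cent of the stretch, is another measure.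

The climb to the saddle comes out as a barrier of 74.8 kcal/mol in electronic energy above the minimum at the reactant end of the path at ωB97M-V/def2-TZVP//B3LYP-D3(BJ)/def2-SVP in the gas phase. Beside it stands a barrier of 67.7 kcal/mol in electronic energy above the minimum at the reactant end of the path at B3LYP-D3(BJ)/def2-SVP in the gas phase. The blind forecast of 45.0 kcal/mol for the barrier in electronic energy above the minimum at the reactant end of the path at B3LYP-D3(BJ)/def2-SVP in the gas phase was 22.7 kcal/mol too low.

Staying with C7, C9, O2 and N5, at 98% of the stretch of the path in which the bonds change the electronic energy at B3LYP-D3(BJ)/def2-SVP in the gas phase is 11.1 kcal/mol above the minimum at the reactant end of the path, with C7-N5 at 1.43 Å (bond order 1.03), C9-C7 at 2.34 Å (0.05), O2-N5 at 2.20 Å (0.04). The point at 98% of that stretch is not the path's end: its energy stands 28.9 kcal/mol above the minimum at the product end of the path. The step has a reaction energy in electronic energy between the minima at the two ends of the path at B3LYP-D3(BJ)/def2-SVP in the gas phase that comes to -17.8 kcal/mol.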